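`[O-:6][C:9](=O)[C@H](C(OC)(c1ccccc1)c1ccccc1)Oc1nc(C)cc(CC)n1.c1cc(ccc1F)[CH2:2][Br:7]`

O6 is a carboxylate oxygen on C9. Next to C9 stands a stereocentre that carries a pyrimidinyloxy group and a carbon bearing a methoxy group and two phenyl rings. C2, in the other partner, is a methylene carbon between Br7 and a para-fluorophenyl ring. As drawn, the two partners react thus: `[O-:6][C:9](=O)[C@H](C(OC)(c1ccccc1)c1ccccc1)Oc1nc(C)cc(CC)n1.c1cc(ccc1F)[CH2:2][Br:7]>>c1([CH2:2][O:6][C:9](=O)[C@@H](Oc2nc(C)cc(CC)n2)C(c2ccccc2)(OC)c2ccccc2)ccc(cc1)F.[Br-:7]`.

Which bonds have to change? O6-C2 forms and C2-Br7 breaks. The products are bromide and an ester in which O6 bridges C9 and C2.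

In kind, the step is a displacement of halide from an alkyl halide by a carboxylate.

What would one expect from these structures alone? The forecaster reasoned that the ring on C2 should help carry the charge and lower the barrier. It expected the charge spread over two carboxylate oxygens to make O6 a milder nucleophile and to raise the barrier somewhat. The forecaster expected a benzylic saddle point to hold both O6 and Br7 at a distance from C2.

What does the saddle point look like? The optimised structure has 2.07 Å for O6-C2 and 2.45 Å for C2-Br7 at the saddle. Beside that picture stand a C2-Br7 distance of 1.98 Å at the reactant end of the path and an O6-C2 distance of 1.45 Å at the path's end.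

The blind forecast of 2.06 Å for O6-C2 at the saddle proved 0.01 Å too short. On the breaking bond, the guess of 2.32 Å for C2-Br7 lay 0.13 Å too short.

One convention comes next: Wiberg bond orders and charges were taken from GFN2-xTB. How far have the bonds changed at the saddle point? The computation gives a bond order of 0.28 for O6-C2 at the saddle and a bond order of 0.51 for C2-Br7. The carboxylate bond to the attacking oxygen comes into the same picture, with a bond order of 1.42 for C9-O6.

Which partner supplies the electrons? The substrate has given up charge at the transition state, and the fluorobenzyl bromide has taken up charge at the saddle point.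

How high is the step? For this question, the zero is the partners' complex, with gas-phase electronic energy, except where stated. The origin of both geometries and energies is the neural network potential OrbMol v2. The computed climb comes out as a barrier of 13.8 kcal/mol. A single starting conformer underlies the barrier.

The blind forecast of 11.0 kcal/mol for the barrier turned out 2.8 kcal/mol too low. The potential approximates ωB97M-V/def2-TZVPD.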